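The azide `N#CC[N:9]=[N+:2]=[N-:7]` carries a cyanomethyl group on N9, and N7 at the other end of the chain bears no substituent; N2 in the middle holds the formal positive charge and N7 the formal negative one. The alkyne `Clc1cccc([C:3]#[CH:4])c1` has a chlorophenyl ring on C3 and a single hydrogen on C4. The two ends of the triple bond differ, and so do the two ends of the azide. These ends can meet in two ways, and each way closes a five-membered ring with three nitrogens and two carbons. One pairing joins the substituted carbon to the terminal nitrogen: the new bonds are N9-C4 and N7-C3, as drawn in `N#CC[N:9]=[N+:2]=[N-:7].Clc1cccc([C:3]#[CH:4])c1>>N#CC[n:9]1[n:2][n:7][c:3](-c2cccc(Cl)c2)[cH:4]1`, and the product `N#CC[n:9]1[cH:4][c:3](-c2cccc(Cl)c2)[n:7][n:2]1` has the chlorophenyl ring on the ring carbon next to N7. The other pairing joins the substituted carbon to the substituted nitrogen: the new bonds are N9-C3 and N7-C4, as drawn in `N#CC[N:9]=[N+:2]=[N-:7].Clc1cccc([C:3]#[CH:4])c1>>N#CC[n:9]1[n:2][n:7][cH:4][c:3]1-c1cccc(Cl)c1`, and in the product `N#CCn1nncc1-c1cccc(Cl)c1` the chlorophenyl ring and the cyanomethyl group stand on neighbouring ring atoms. Three questions stand open. How far have the new bonds come at each transition state? Are the two new bonds of a path equally far along? Which pairing has the lower barrier, and by how much?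

The bond orders are of Wiberg's kind, in the IAO basis, at B3LYP-D3(BJ)/def2-SVP. Following the terminal-nitrogen pairing to its saddle point, the optimised structure has lengths of 2.17 Å for N9-C4 and 2.25 Å for N7-C3 at the transition state of the substituted carbon at terminal nitrogen path. Here N9-C4 stands at 22% of its change in bond order, and N7-C3 stands at 20% of its change in bond order. The substituted-nitrogen pairing comes to a saddle point with lengths of 2.25 Å for N9-C3 and 2.12 Å for N7-C4 at the transition state of the substituted carbon at substituted nitrogen path. There N9-C3 stands at 19% of its change in bond order, and N7-C4 stands at 24% of its change in bond order.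

How high do the two saddle points stand? Here the level is ωB97M-V/def2-TZVP//B3LYP-D3(BJ)/def2-SVP in the gas phase, energies are told in electronic energy and a barrier is measured from the separated molecules, save where something else is named. Set side by side, going from the substituted carbon at substituted nitrogen path to the substituted carbon at terminal nitrogen path raises the barrier in electronic energy above the separated molecules at ωB97M-V/def2-TZVP//B3LYP-D3(BJ)/def2-SVP in the gas phase by 2.5 kcal/mol, from 17.4 kcal/mol to 19.9 kcal/mol. The substituted carbon at substituted nitrogen path is favoured over the substituted carbon at terminal nitrogen path, of the paths computed.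

The two saddle points can now be set beside each other. In each of them, which new bond is the shorter? N7-C4 at the transition state of the substituted carbon at substituted nitrogen path, 2.12 Å, is shorter than N9-C3, 2.25 Å, and N9-C4 at the transition state of the substituted carbon at terminal nitrogen path, 2.17 Å, is shorter than N7-C3, 2.25 Å. How do the two new bonds of the terminal-nitrogen pairing compare in their progress? N9-C4 and N7-C3 are about equally far along at the transition state of the substituted carbon at terminal nitrogen path. Where do the saddle points stand along their paths? The transition state is early in both paths. And the two isomeric products? The reaction energy in electronic energy between the separate, relaxed molecules of the two sides at ωB97M-V/def2-TZVP//B3LYP-D3(BJ)/def2-SVP in the gas phase on the substituted carbon at terminal nitrogen path, -74.3 kcal/mol, is lower than that on the substituted carbon at substituted nitrogen path, -73.2 kcal/mol. Beside the barriers above stands one pair more: the barrier in electronic energy above the separated molecules at B3LYP-D3(BJ)/def2-SVP in the gas phase on the substituted carbon at terminal nitrogen path, 14.3 kcal/mol, is higher than that on the substituted carbon at substituted nitrogen path, 11.5 kcal/mol.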